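`N[CH:5](O)[NH:7][NH:2][CH3:6]`

Start with what hangs on the reacting atoms. C5 carries an amino group, a hydroxyl group and the hydrogen H5, and its fourth bond goes to N7. N7 is joined to N2, and N2 bears the methyl carbon C6. The step as drawn is `N[CH:5](O)[NH:7][NH:2][CH3:6]>>[H]/[N:2]=[NH+:7]\[C-:5](N)O.[CH4:6]`. C6 and H5 leave together as methane, and the other fragment keeps C5, N7 and N2 in a chain, with a positive formal charge on N7 and a negative one on C5. C6-H5 forms, C5-H5 breaks and C6-N2 breaks.

From these structures one would expect a hard step. The forecaster reasoned that a methyl carbon was a poor leaving group from nitrogen. It reasoned that the amino and hydroxyl groups on C5 would give a negative charge there no help. The forecaster judged that the charge-separated product would be high in energy in the gas phase. The forecaster concluded that the transition state would be late and would look like the product. The forecaster argued that C6 would have to become electron rich before it could take H5 from C5. It expected C6-N2 to stretch and largely break first, with the transfer of H5 trailing past the crest. That sequence would make a path in two recognizable stages. The forecaster expected all of this to show in the height of the barrier.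

Now for the path itself, starting from the reactant end. Barriers are counted from the minimum at the reactant end of the path; unless something else is named they are given in electronic energy, in the gas phase, at B3LYP-D3(BJ)/def2-SVP. By bond order is meant the Wiberg bond order in the IAO basis, by charge the IAO charge. H5 starts on C5 and has to reach C6, and C6 starts on N2. For the bonds around C6 and H5, 27% into the stretch of the path in which the bonds change, the electronic energy at B3LYP-D3(BJ)/def2-SVP in the gas phase stands at 50.9 kcal/mol above the minimum at the reactant end of the path; C6-H5 is 1.95 Å long (bond order 0.06), C5-H5 is 1.10 Å long (0.87), C6-N2 is 2.13 Å long (0.78).

Where does the transition state lie? The transition state lies at 64% of the stretch of the path in which the bonds change. The blind forecast that the transition state would be late does not hold: judged by how far the bond changes have come at the transition state, 46% on average (under 40% early, over 60% late), the transition state is central; the per cent of the stretch says where it lies on the way, which is another measure. At the transition state, C6-N2 is further along than C5-H5. Turning to the shape of the path, the blind forecast that the path would run in two stages does not hold: the path runs in one stage. On the sequence of bond changes, the forecast that C6-N2 would change before C5-H5 along the path has the numbers leaning its way: they put C6-N2 ahead, though not by enough on every measure for a firm call.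

How high is the crest? The climb comes out as a barrier of 75.4 kcal/mol in electronic energy above the minimum at the reactant end of the path at ωB97M-V/def2-TZVP//B3LYP-D3(BJ)/def2-SVP in the gas phase. The path's own figure is a barrier of 66.6 kcal/mol in electronic energy above the minimum at the reactant end of the path at B3LYP-D3(BJ)/def2-SVP in the gas phase. The blind forecast of 68.0 kcal/mol for the barrier in electronic energy above the minimum at the reactant end of the path at B3LYP-D3(BJ)/def2-SVP in the gas phase was 1.4 kcal/mol too high, which counts as a hit.

Back on C6-H5, C5-H5 and C6-N2 once more, 99% into the stretch of the path in which the bonds change, the electronic energy at B3LYP-D3(BJ)/def2-SVP in the gas phase stands at 40.3 kcal/mol above the minimum at the reactant end of the path; C6-H5 is 1.09 Å long (bond order 0.92), C5-H5 is 1.85 Å long (0.06), C6-N2 is 2.65 Å long (0.04). The point at 99% of that stretch is not the path's end: its energy stands 18.5 kcal/mol above the minimum at the product end of the path. The calculation gives a reaction energy in electronic energy between the minima at the two ends of the path at B3LYP-D3(BJ)/def2-SVP in the gas phase that comes to 21.8 kcal/mol.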